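What happens to the bonds in `C=[CH:7][CH2:5][C@@H:4](N)[OH:1]>>N[CH:4]=[CH2:5].C=[CH:7][OH:1]`, and what does its barrier come to in two kinds of calculation?

Start with the bonds to make and break: C7-O1 forms, and C5-C7 and C4-O1 break. The bonds that change in this step: a carbon-oxygen bond forms, a carbon-carbon bond breaks, a carbon-oxygen bond breaks and a carbon-carbon single bond becomes a double bond; the members of its class, steps that start from one molecule, drawn from two public data sets and recomputed here, share this pattern. The sorting looks at the changing bonds and at which of them share an atom, at nothing beyond in the molecule; the members hold up to 10 non-hydrogen atoms.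

The reactant `C=[CH:7][CH2:5][C@@H:4](N)[OH:1]` is an open chain of four carbons. At one end of the chain stands C4, a stereocentre as drawn, which carries the hydroxyl group with its oxygen O1, an amino group, one hydrogen and C5. C5 is a methylene group that links C4 to C7. C7 is the inner carbon of the vinyl group at the other end of the chain, with one hydrogen and a double bond to the unlabelled end carbon. In the reactant, O1 and C7 stand three bonds apart. At the saddle point the reacting atoms form a ring of four atoms. The step takes one molecule to two. C4-C5 rises to a double bond in ethenamine, `[CH2:5]=[CH:4]N`, where C4 bears the amino group and C5 is a methylene end. The new bond from C7 to O1 stands in ethenol, `C=[CH:7][OH:1]`, where C7 bears the hydroxyl group.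

The geometries come from B3LYP-D3(BJ)/def2-SVP; the barriers, electronic energies in the gas phase, count from the minimum at the reactant end of the path. At B3LYP/def2-SVP this step's barrier is 72.7 kcal/mol, at B3LYP-D3(BJ)/def2-SVP 72.9 kcal/mol: a move by +0.2 kcal/mol. Its class, 343 steps computed alike, has a median of -0.1 kcal/mol for that change, with eight of ten from -0.8 kcal/mol to +0.4 kcal/mol: this step lies inside that span. In the median the class hardly moves, by -0.1 kcal/mol: what matters is the allowance; for a next step of this class computed alike, add the class's median to its barrier at B3LYP/def2-SVP and allow 0.7 kcal/mol either way for the barrier at B3LYP-D3(BJ)/def2-SVP: the sum lay that near in eight of ten or more of the steps counted. Taken as it is, this step's barrier at B3LYP/def2-SVP misses the one at B3LYP-D3(BJ)/def2-SVP by 0.2 kcal/mol; the class's median added gives a sum of 72.6 kcal/mol, 0.3 kcal/mol away: within the allowance; on this step the median added makes the miss larger, not smaller. This step is one of the 343 steps counted.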